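Notes to self, starting with the groups at the reacting atoms as drawn: `COC(=O)[CH:8]=[N+:5]=[N-:1].COC[CH:4]=[S:6]>>COC[C@H:4]1[N:1]=[N:5][C@@H:8](C(=O)OC)[S:6]1`. The step drawn here, read from left to right, is a 1,3-dipolar cycloaddition of a diazo compound to a thiocarbonyl group.

On the left, C8 carries a methyl ester group and one hydrogen, and it heads the chain C8, N5, N1, with a formal positive charge on N5 and a formal negative charge on the terminal N1. In the partner, S6 is double-bonded to C4, and C4 carries one hydrogen and a methoxymethyl group. Two bonds form: C8-S6 joins the ester-bearing carbon to sulfur, and N1-C4 joins the terminal nitrogen to the thiocarbonyl carbon. C8-N5 drops to a single bond, and S6-C4 drops to a single bond. New in the product is a five-membered ring in which S6 bridges C4 and C8. C8 now bears the ester group, its hydrogen, S6 and N5; C4 bears the methoxymethyl group, its hydrogen, S6 and N1. Each of these two carbons is a stereocentre as drawn, and neither nitrogen bears a formal charge.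

Electronic energies in the gas phase, barriers from the separated molecules; both levels on geometries from B3LYP-D3(BJ)/def2-SVP. From B3LYP-D3(BJ)/def2-SVP to B3LYP-D3(BJ)/def2-TZVP this step's barrier goes from 3.4 kcal/mol to 7.0 kcal/mol: by +3.6 kcal/mol. Among the 41 steps of its class computed alike the median move is +3.2 kcal/mol; between +2.3 kcal/mol and +4.1 kcal/mol lie eight of ten: this step lies inside that span. To estimate the barrier at B3LYP-D3(BJ)/def2-TZVP of a next step computed alike, take its barrier at B3LYP-D3(BJ)/def2-SVP, add the median of the class and keep 0.9 kcal/mol as allowance; eight of ten or more of the counted steps lay inside. With nothing added this step's barrier at B3LYP-D3(BJ)/def2-SVP lies 3.6 kcal/mol from the one at B3LYP-D3(BJ)/def2-TZVP; the class's median brings it to 6.6 kcal/mol, which is 0.4 kcal/mol off: within the allowance. The 41 steps counted do not include this step.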